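`CC[C:5](C)=[N+:8]=[N-:6].c1cncc(C[C:3]#[CH:1])c1`

Take the ring of five atoms in which the bonds change: C5, N8, N6, C1 and C3. You can find all of them in the reaction as drawn, `CC[C:5](C)=[N+:8]=[N-:6].c1cncc(C[C:3]#[CH:1])c1>>CC[C@@:5]1(C)[N:8]=[N:6][CH:1]=[C:3]1Cc1cccnc1`. Start with the first partner, `CC[C:5](C)=[N+:8]=[N-:6]`. Its carbon C5 bears an ethyl group and a methyl group, and a chain of three atoms runs from C5 through N8 to N6. Notice the formal positive charge on N8 and the formal negative charge on N6. Now turn to the second partner, `[CH:1]#[C:3]Cc1cccnc1`. Its triple bond joins the terminal carbon C1, which carries a hydrogen, to C3, and C3 bears a methylene link to a pyridine ring. Next, read the product, `CC[C@@:5]1(C)[N:8]=[N:6][CH:1]=[C:3]1Cc1cccnc1`. C5 is bonded to C3 and N6 is bonded to C1, so the chain and the triple bond have closed into a ring of five atoms. Two bonds form, C5-C3 and N6-C1. C5-N8 drops to a single bond, and C3-C1 drops to a double bond. In the product, C5 has four different neighbours: the ethyl group, the methyl group, N8 and C3. The drawing of the product shows no formal charges, and the pyridine ring takes part in none of the bonds that change.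

The step drawn here, read from left to right, is a 1,3-dipolar cycloaddition of a diazo compound to an alkyne.

Now for two conventions that you need from here on. As a rule for this case, unless the sentence names something else, read every energy as electronic energy at B3LYP-D3(BJ)/def2-SVP in the gas phase and every barrier as measured from the complex of the two partners. In the same way, bond orders are Wiberg bond orders in the IAO basis and charges are IAO charges.

With that settled, let us walk along the path. Where does the transition state lie? The transition state comes at 33% of the stretch of the path in which the bonds change. Keep your eye on C5-C3 and N6-C1 at that spot, the two bonds that the ring needs. Once 33% of the stretch of the path in which the bonds change lies behind, the electronic energy at B3LYP-D3(BJ)/def2-SVP in the gas phase has come to 17.9 kcal/mol above the complex of the two partners; C5-C3 measures 2.32 Å (bond order 0.28), N6-C1 measures 2.27 Å (0.27).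

How high is the barrier? You read a barrier that comes to 17.9 kcal/mol in electronic energy above the complex of the two partners at B3LYP-D3(BJ)/def2-SVP in the gas phase. Beside it stands a barrier that comes to 19.3 kcal/mol in electronic energy above the complex of the two partners at ωB97M-V/def2-TZVP//B3LYP-D3(BJ)/def2-SVP in the gas phase.

Is this transition state early or late? Early or late is judged here by the bond orders: on average the two forming bonds have come 26% of their way at the transition state (early under 40%, late over 60%), which makes it early; the place on the way, in per cent of the stretch, is a second measure. In this calculation, the path runs in one stage.

Go on along the path now, and stay with the same two bonds, C5-C3 and N6-C1. Once 74% of the stretch of the path in which the bonds change lies behind, the electronic energy at B3LYP-D3(BJ)/def2-SVP in the gas phase has come to 11.4 kcal/mol below the complex of the two partners; C5-C3 measures 1.83 Å (bond order 0.81), N6-C1 measures 1.83 Å (0.79). The point at 74% of that stretch is not the path's end: its energy stands 37.4 kcal/mol above the minimum at the product end of the path. For the whole step, the calculation gives a reaction energy of -48.8 kcal/mol in electronic energy between the minima at the two ends of the path at B3LYP-D3(BJ)/def2-SVP in the gas phase.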